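`CCC/[CH:9]=[S+:4]/[O-:2].C[C:7]#[C:1]Br`

The ring of reacting atoms at the saddle point has five members, C9, S4, O2, C7 and C1, and the reaction as drawn is `CCC/[CH:9]=[S+:4]/[O-:2].C[C:7]#[C:1]Br>>CCC[C@@H:9]1[S:4][O:2][C:7](C)=[C:1]1Br`. Take the structures one at a time. In `CCC/[CH:9]=[S+:4]/[O-:2]` a propyl chain and one hydrogen stand on C9, C9 is doubly bonded to S4, and S4 bears a formal positive charge and carries O2, which bears a formal negative charge. So C9, S4 and O2 make an open three-atom unit with its two ends at C9 and O2. The alkyne `C[C:7]#[C:1]Br` has its triple bond between C1 and C7, with a methyl group on C7 and a bromine on C1.

Now read the labels across the arrow. C9-C1 forms, so the carbon with the propyl chain ends up joined to the carbon with the bromine. O2-C7 forms, so the oxygen ends up on the carbon with the methyl group. C9-S4 drops to a single bond. C1-C7 drops to a double bond. S4-O2 is drawn as a single bond on both sides. No atom is lost: everything in the two reactants stands in `CCC[C@@H]1SOC(C)=C1Br`.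

That product is a five-membered ring running S4, O2, C7, C1, C9 and back to S4. Sulfur and oxygen are neighbours in the ring, each with two ring bonds, and neither carries a formal charge. The one double bond of the ring lies between C7 and C1. C9 is the stereocentre, with the propyl chain, one hydrogen, S4 and C1 on it.

Each number in a solvent rests on single points at the gas-phase geometries, in electronic energy at B3LYP-D3(BJ)/def2-SVP, and is set against the gas phase; the barrier is counted from the complex of the two partners; up to 0.5 kcal/mol counts as about the same. The calculation gives the step a barrier of 17.7 kcal/mol in the gas phase. The bromine stays on C1 from reactant to product. In the conductor-like model acetonitrile raises the barrier by 1.7 kcal/mol and toluene raises it by 0.9 kcal/mol. The methyl group on C7 and the propyl chain on C9 stand outside the list of bonds that change. In SMD acetonitrile raises the barrier by 0.8 kcal/mol and toluene raises it by 0.1 kcal/mol: the second counts as about the same as in the gas phase. For acetonitrile SMD leaves the barrier 0.9 kcal/mol below the conductor-like model's, the larger of the two gaps between the models. Charges are IAO charges. The labelled atoms are, as drawn, the chain atoms C9, S4 and O2 and the alkyne carbons C7 and C1, and at them C9-C1 and O2-C7 form, C9-S4 drops to a single bond and C1-C7 drops to a double bond. At the transition state the labelled atoms bear 0.30 e less charge, signs aside, than at the reactant end of the path. In every 100 steps computed alike whose labelled atoms bear over 0.10 e less charge, signs aside, at the transition state, acetonitrile in the conductor-like model lowers the barrier in 30, raises it in 35 and leaves it about the same in 35: this step belongs to the 35 with the higher barrier; in SMD acetonitrile raises this step's barrier.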